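Pair for later. The trifluoroacetyl member: `CC(C)/[CH:8]=[S+:3]/[O-:9].O=C(C(F)(F)F)[CH:2]=[CH2:7]>>CC(C)[C@H:8]1[S:3][O:9][CH2:7][C@@H:2]1C(=O)C(F)(F)F` The formyl member: `CC(C)/[CH:8]=[S+:3]/[O-:9].O=C[CH:2]=[CH2:7]>>CC(C)[C@H:8]1[S:3][O:9][CH2:7][C@@H:2]1C=O`

The pair shown is made of two reactions of a single class: from left to right as drawn, a 1,3-dipolar cycloaddition of a sulfine (a thiocarbonyl oxide) to an alkene each time.

One swap between the drawings: the group on C2 is trifluoroacetyl in the trifluoroacetyl member and formyl in the formyl member. Left-hand side, each member: two separate molecules. One is the sulfine, where C8 carries an isopropyl group and is double-bonded to S3, and S3 is single-bonded to O9, with a formal plus on S3 and a formal minus on O9. The other is the alkene, with C2 double-bonded to the methylene end C7. Right-hand side, each member: one molecule, a five-membered ring running C8, S3, O9, C7, C2 and back to C8. Two bonds are new there, for both members: C8-C2 forms and O9-C7 forms. C8-S3 drops to a single bond, and C2-C7 drops to a single bond. The formal charges on S3 and O9 are gone. The changed group stands on C2 on both sides, an atom whose bonds change: on the left a carbon of the double bond, on the right a ring carbon at one end of the new C8-C2 bond. Its carbonyl carbon is bonded directly to C2; that carbon bears a trifluoromethyl group in the trifluoroacetyl member and a hydrogen in the formyl member.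

The structures of reactants and products were optimised once, at B3LYP-D3(BJ)/def2-SVP, and both levels use them; what is compared throughout is the electronic reaction energy in the gas phase; either member's reaction energy is a difference between the separate, relaxed molecules of the two sides: right-hand side less left-hand side; lower means further towards the negative; at 1.0 kcal/mol or less apart, two reaction energies are too close to call. The trifluoroacetyl member's reaction energy at B3LYP-D3(BJ)/def2-SVP amounts to -43.9 kcal/mol, the formyl member's to -40.5 kcal/mol, so that the trifluoroacetyl member lies 3.4 kcal/mol lower. At B3LYP-D3(BJ)/def2-TZVP the trifluoroacetyl member shows a reaction energy of -24.6 kcal/mol, the formyl member one of -22.9 kcal/mol, so that the trifluoroacetyl member lies 1.7 kcal/mol lower. Run the formyl member's reaction forwards and the trifluoroacetyl member's backwards, on paper: the energy of that exchange is the formyl member's reaction energy less the trifluoroacetyl member's. The step from B3LYP-D3(BJ)/def2-SVP to B3LYP-D3(BJ)/def2-TZVP changes the reaction energy of the trifluoroacetyl member by +19.3 kcal/mol and that of the formyl member by +17.6 kcal/mol; the difference between the two changes by 1.7 kcal/mol, from +3.4 kcal/mol to +1.7 kcal/mol. For 480 pairs from 376 reactions of the class, this change of level shifts a reaction energy by 18.3 kcal/mol and the difference within a pair by 0.6 kcal/mol, median sizes; in eight pairs out of ten the difference changes by at most 1.5 kcal/mol; for the 374 pairs that can be ranked at B3LYP-D3(BJ)/def2-SVP, the ranking at B3LYP-D3(BJ)/def2-TZVP is the same in 329, reversed in 2 and too close to call in 43; this pair was itself counted. In the case of one more pair from this class, carry the difference at B3LYP-D3(BJ)/def2-SVP over unchanged; eight times out of ten the difference at B3LYP-D3(BJ)/def2-TZVP lies within 1.5 kcal/mol of that; of the 374 ranked pairs the ranking survives in 329; the 0.6 kcal/mol of a difference compares with 18.3 kcal/mol for a reaction energy on its own: at least double; what is measured is the change of level, not the error of either level. This pair: a change of 1.7 kcal/mol in the difference, outside the 1.5 kcal/mol that covers eight pairs in ten; the ranking is the same both times: the trifluoroacetyl member lies lower at B3LYP-D3(BJ)/def2-SVP and at B3LYP-D3(BJ)/def2-TZVP.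

How often such an estimate holds was counted on some computed cases of the class; for further cases it may hold less often.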